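This case opens with the frontier orbitals of the two molecules. Partner A is `FC(F)[C:4]#[N+:6][S-:8]`, which bears C4, N6 and S8, and partner B is `CO[C@@H](C)[CH:9]=[O:1]`, which bears O1 and C9. Partner A has the HOMO of partner A at -6.7 eV at B3LYP-D3(BJ)/def2-SVP and the LUMO of partner A at -1.5 eV at B3LYP-D3(BJ)/def2-SVP. Partner B has the HOMO of partner B at -7.1 eV at B3LYP-D3(BJ)/def2-SVP and the LUMO of partner B at -0.9 eV at B3LYP-D3(BJ)/def2-SVP. What do the two possible pairings of filled and empty orbital look like? For these crossings, the gap from the HOMO of partner A to the LUMO of partner B at B3LYP-D3(BJ)/def2-SVP, 5.7 eV, and the gap from the HOMO of partner B to the LUMO of partner A at B3LYP-D3(BJ)/def2-SVP, 5.6 eV, are about the same.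

The reaction as drawn is `FC(F)[C:4]#[N+:6][S-:8].CO[C@@H](C)[CH:9]=[O:1]>>CO[C@@H](C)[C@@H:9]1[S:8][N:6]=[C:4](C(F)F)[O:1]1`. As drawn, from left to right, this step is a 1,3-dipolar cycloaddition of a nitrile sulfide to a carbonyl group.

In partner A, C4 carries the difluoromethyl group and is triply bonded to N6, which bears S8. In partner B, C9 is the carbonyl carbon; it carries a hydrogen and the carbon with the methoxy and methyl groups. Two bonds form, C4-O1 and S8-C9. O1-C9 drops to a single bond, and C4-N6 is drawn double in the product. The product holds a five-membered ring. How far have the new bonds come at the saddle point, what remains of the multiple bonds, and how high is the climb?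

The charges are IAO charges and the bond orders are of Wiberg's kind, in the IAO basis, at B3LYP-D3(BJ)/def2-SVP. The optimised saddle point has 1.99 Å for C4-O1 and 2.57 Å for S8-C9 at the transition state. The finished ring has C4-O1 measuring 1.36 Å at the product end of the path and S8-C9 measuring 1.87 Å. The new bonds show a C4-O1 bond order of 0.28 at the transition state and an S8-C9 bond order of 0.35, and the multiple bonds show a C4-N6 bond order of 2.25 and an O1-C9 bond order of 1.56. C4-O1 has made 27% of its change in bond order, and S8-C9 has made 36% of its change in bond order. On average the two forming bonds stand at 31% of their change in bond order. The saddle point is early, and the path runs in one stage.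

What happens to the charge on the atoms of S8-C9? The path starts with -0.04 e on S8 at the reactant end of the path and 0.28 e on C9, and the saddle point has 0.05 e on S8 at the transition state and 0.18 e on C9.

Energies come next, and the level is ωB97M-V/def2-TZVP//B3LYP-D3(BJ)/def2-SVP in the gas phase and the energies are given in electronic energy, unless something else is named; a barrier is counted from the separated molecules. What does it cost to bend each partner into shape? In the calculation, the electronic distortion energy of partner A at B3LYP-D3(BJ)/def2-SVP in the gas phase, 18.2 kcal/mol, is larger than that of partner B, 5.2 kcal/mol. Set against this cost is an electronic interaction energy of -24.9 kcal/mol between the two distorted partners at the transition state at B3LYP-D3(BJ)/def2-SVP in the gas phase.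

How high, then, is the climb? It comes out as a barrier of 1.0 kcal/mol in electronic energy above the separated molecules at ωB97M-V/def2-TZVP//B3LYP-D3(BJ)/def2-SVP in the gas phase. A second zero gives a barrier of 9.5 kcal/mol in electronic energy above the complex of the two partners at ωB97M-V/def2-TZVP//B3LYP-D3(BJ)/def2-SVP in the gas phase. Where does the step end? The computed result is a reaction energy of -49.1 kcal/mol in electronic energy between the separate, relaxed molecules of the two sides at ωB97M-V/def2-TZVP//B3LYP-D3(BJ)/def2-SVP in the gas phase.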